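Which bonds have to be made and broken in this step: `CC(C)(C)[C-:2]([CH:8]=[CH2:6])[N+:5](C)=[CH2:1]>>CC(C)(C)[C:2]1=[CH:8][CH2:6][CH2:1][N:5]1C`? As drawn, from left to right, this step is a 1,5-electrocyclisation of a C-vinyl azomethine ylide. One bond has to be made: C1-C6 forms, and that new bond closes the ring. Is any bond broken outright? No: every pair of atoms bonded on the left is still bonded on the right. What you see instead is a change in where the double bonds stand. N5-C1 drops to a single bond, C8-C6 drops to a single bond, and C2-C8 rises to a double bond. Now look at the left side. You have one open chain with no ring anywhere. N5 carries a formal positive charge, and it holds a methyl group, a double bond to the methylene end C1, and a single bond to C2. C2 carries a formal negative charge, and it holds a tert-butyl group and the vinyl group, whose C8 bears one hydrogen and whose methylene end is C6. What do you find on the right? One neutral molecule with a ring of five atoms: N5, C1, C6, C8 and C2. Each end of the new bond, C1 and C6, carries two hydrogens. One set of geometries, optimised at B3LYP-D3(BJ)/def2-SVP, serves both levels; each reaction energy is taken between the reactant and the product, each at its lowest located minimum; the energies are electronic, in the gas phase. For this step the calculation gives a reaction energy of -50.7 kcal/mol at M06-2X/def2-TZVP and of -54.3 kcal/mol at ωB97M-V/def2-TZVP: the reaction energy shifts by -3.6 kcal/mol. Among the 124 steps counted for this class, the shift has a median of -3.5 kcal/mol, eight of ten from -4.4 kcal/mol to -2.1 kcal/mol; among those counted, this step lies inside that span. Given a further step of the class, the reaction energy at ωB97M-V/def2-TZVP is estimated as the one at M06-2X/def2-TZVP less 3.5 kcal/mol, usually to within 1.4 kcal/mol, as far as that span reaches from the median; the margin tells how well the one level can stand in for the other in this class, not how accurate either is. On this step: -50.7 kcal/mol less 3.5 kcal/mol gives -54.2 kcal/mol; the value computed at ωB97M-V/def2-TZVP is -54.3 kcal/mol; 0.1 kcal/mol apart, inside the margin.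

How often such an estimate holds was counted on some computed cases of the class; for further cases it may hold less often.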